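In `COC[C@@H]1C[C@@H:5]2[N:8]=[N:4][C@@:7]1(C)[N:3]=[N:9]2>>COC[C@@H]1C[CH:5]=[N:8][N:4]=[C:7]1C.[N:9]#[N:3]`, the bridgehead C7 of the reactant carries a methyl group and the bridgehead C5 carries a hydrogen. C7 stands next to the ring carbon that bears the methoxymethyl group, and C5 stands next to a methylene.

As drawn, from left to right, this step is a retro-Diels-Alder loss of dinitrogen from the bicyclic adduct of an azine and an alkene.

What joins the two bridgeheads? Three bridges of two atoms each do: the nitrogen pair N8 and N4, the nitrogen pair N3 and N9, and the two saturated ring carbons. Each nitrogen bridge is drawn with a double bond.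

Which bonds are lost? C7-N3 breaks and N9-C5 breaks. The bridge of N3 and N9 departs as dinitrogen, and N3-N9 rises to a triple bond.

What is new in the molecule that stays behind? C7-N4 rises to a double bond with the methyl group on C7, C5-N8 rises to a double bond with the hydrogen on C5, and N8-N4 drops to a single bond. The product has one six-membered ring in place of the bicycle.

Gas phase, electronic energies, barriers from the reactant at its lowest located minimum; the geometries come from B3LYP-D3(BJ)/def2-SVP.

At M06-2X/def2-TZVP this step's barrier is 12.4 kcal/mol, at ωB97M-V/def2-TZVP 13.8 kcal/mol: a move by +1.4 kcal/mol. Among the 376 steps of its class computed alike the median move is +1.3 kcal/mol; between +1.2 kcal/mol and +1.5 kcal/mol lie eight of ten: this step lies inside that span. For a next step computed alike expect the barrier at ωB97M-V/def2-TZVP within 0.2 kcal/mol of its barrier at M06-2X/def2-TZVP plus the class's median: it held in eight of ten or more of these steps. Taken as it is, this step's barrier at M06-2X/def2-TZVP misses the one at ωB97M-V/def2-TZVP by 1.4 kcal/mol; the class's median added gives a sum of 13.7 kcal/mol, 0.1 kcal/mol away: within the allowance. This step belongs to the 376 steps counted.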